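What did the forecaster have to go on? It had the two reactants, `C[CH2:2][CH:6]=O` and `O[C:9]#[N:4]`, the product `C[CH2:2]/[C:9](O)=[N:4]\[CH:6]=O`, the list of bonds that change, and the method. It had no number from the calculation.

What do the drawn structures say by themselves? In the reactant, C2 is the methylene carbon and C6 the aldehyde carbon next to it. In the other reactant, C9 carries a hydroxyl group and is triply bonded to N4. In the product, C9 sits between C2 and N4, and N4 carries the formyl carbon C6. Between these pictures C2-C9 forms, C6-N4 forms and C2-C6 breaks. The four reacting atoms make a ring of four at the saddle point.

How high did the forecaster think the barrier would be? The forecaster reasoned that nothing prepares the carbon-carbon bond of the aldehyde for cleavage. It reasoned that the orbitals of the breaking and forming bonds would overlap poorly in so small a ring. The forecaster argued that a strong single bond would be given up before the new bonds could pay for it. It thought that the product would offer some pull, and it expected the cost to be among the greatest for a step of this kind all the same.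

What lengths did it picture? The forecaster expected C2-C6 to be stretched beyond its resting length but not severed. It expected the incoming C2-C9 contact to be still long.

Where did it put the transition state? The forecaster judged that bond breaking and bond making would be roughly in balance. It therefore expected a central transition state.

What does the geometry look like? The calculation gives C2-C9 at 2.13 Å and C6-N4 at 1.90 Å and C2-C6 at 2.01 Å at the transition state.

How are the bonds weighed? Throughout, charges are IAO charges and bond orders are Wiberg bond orders in the IAO basis, at B3LYP-D3(BJ)/def2-SVP on the data set's geometries. The calculation gives a bond order of 0.42 for C2-C6 at the transition state, beside a bond order of 0.30 for C2-C9 and a bond order of 0.38 for C6-N4. The bond inside the cyano group shows a bond order of 2.19 for C9-N4.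

How far has each bond come? On the breaking bond: C2-C6 has made 58% of its change in bond order. On the two forming bonds: C2-C9 has made 30% of its change in bond order, and C6-N4 has made 34% of its change in bond order. On the comparison at the saddle point: C2-C6 is further along than C2-C9 at the transition state. By this measure, bond breaking runs ahead of bond making, where the forecaster had expected a rough balance. On the whole ring: on average the three forming and breaking bonds stand at 41% of their change in bond order at the transition state. The calculation also gives a synchronicity of 0.79 at the transition state.

Where does the charge sit? The calculation gives a charge of -0.35 e on C2 at the transition state and a charge of 0.31 e on C6, and across the ring a charge of -0.37 e on N4 and a charge of 0.35 e on C9.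

By what convention are the energies given? For what comes next, the level is B3LYP-D3/TZVP in the gas phase and the energies are given in electronic energy, unless something else is named; a barrier is counted from the separate reactants, each as the data set optimised it on its own. The RGD1 data set gives the energies, at B3LYP-D3/TZVP; ours, on the set's geometries, are the bond orders and charges, at B3LYP-D3(BJ)/def2-SVP; the set assigned the saddle point to this reaction with a trained classifier, and it reports no path followed from it at a DFT level.

How high is the saddle point? The calculation gives a barrier in electronic energy at B3LYP-D3/TZVP in the gas phase (above the separate reactants, each as the data set optimised it on its own) that comes to 68.8 kcal/mol.

What does the product side give back? The calculation gives a reaction energy of -32.8 kcal/mol in electronic energy at B3LYP-D3/TZVP in the gas phase (between the molecules of the two sides, each as the data set optimised it on its own). For the back reaction it gives a reverse barrier of 101.7 kcal/mol in electronic energy at B3LYP-D3/TZVP in the gas phase (above the product as the data set optimised it on its own).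

What became of each item? On the barrier: the blind forecast of 58.0 kcal/mol for the barrier in electronic energy at B3LYP-D3/TZVP in the gas phase (above the separate reactants, each as the data set optimised it on its own) was 10.8 kcal/mol too low. On the forming carbon-carbon bond: the blind forecast of 2.15 Å for C2-C9 at the transition state was 0.02 Å too long, which counts as a hit. On the breaking carbon-carbon bond: the forecast of 2.10 Å for C2-C6 was 0.09 Å too long, which counts as a hit. On the position of the saddle point: the blind forecast that the transition state would be central holds: the transition state is central.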